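Start with the bonds, and here is the whole step in front of you: `c1coc(-c2ncc([CH:6]=[O:2])cn2)c1.[RuH2:5]<-1<-2(<-[P](CC[NH:4]2CC[P]1(C(C)C)C(C)C)(C(C)C)C(C)C)<-[C-]#[O+]>>c1coc(-c2ncc([CH2:6][O-:2])cn2)c1.[RuH+:5]<-1<-2(<-[P](C(C)C)(C(C)C)CC[NH:4]1CC[P]2(C(C)C)C(C)C)<-[C-]#[O+]`. As the drawing has it, C6-H5 forms while Ru5-H5 breaks. The step is a hydride transfer from ruthenium to a carbonyl carbon, which gives an ion pair. The carbonyl partner is an aldehyde: C6 and O2 make up its formyl group, which hangs on a pyrimidine ring, and that ring carries a furan ring at the carbon between its ring nitrogens. The source of both geometries and energies is a neural network potential named OrbMol v2. Now look at the metal side. The ligands of Ru5 at the start include carbon monoxide and an amine pincer with two diisopropylphosphino arms. Ru5 also carries two hydrides, H5 and an unlabelled partner, and the pincer nitrogen N4 sits on Ru5 and carries H4. Only H5 travels in the drawing. In the product form as drawn, C6 holds O2, the former H5, its own hydrogen and the pyrimidine ring, O2 is an alkoxide oxygen with the negative charge, and Ru5 is the cationic centre with its remaining hydride.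

The drawing leaves some questions open. Do the aldehyde and the ruthenium complex meet before the hydride moves? The two molecules lie together as a single complex at the start. Does H5 leave the metal completely in the product form? Though it is not drawn, at the end H5 is still held by Ru5 as well. And what becomes of H4 on the pincer nitrogen? H4 stays on N4, and at the end it holds O2 in an ion pair, and its own move was not followed.

Now take the three points along the path, the reactant form, the transition state and the product form. No bond lengths are given for the start and the end, as too few were checked. How far has H5 travelled at the saddle? C6-H5 measures 1.64 Å at the transition state, and at the saddle point Ru5-H5 is 1.77 Å. At the saddle point the angle Ru5-H5-C6 comes to 144°. What is happening on the amine side meanwhile? At the saddle point N4-H4 reads 1.03 Å, and O2···H4 is 1.86 Å at the transition state. The angle N4-H4-O2 measures 153° at the transition state. Two further distances complete the picture. O2-C6 comes to 1.24 Å at the saddle, and Ru5-N4 is 2.18 Å in the transition structure.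

What does the step cost? OrbMol v2 approximates ωB97M-V/def2-TZVPD; a small network taught at this level on like steps corrected the electronic energies. The electronic energies hold no zero-point energy, and a hydrogen moves in this step. Energies are gas-phase electronic energy, counted from the starting minimum. The path goes over a saddle point 3.8 kcal/mol above the start. The start is one located arrangement of the partners, in one conformer, which need not be the lowest. End minus start comes to -0.1 kcal/mol, and the two count as level. One last note for your file. Just this step of the cycle was computed.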